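In `[N-:4]=[N+:2]=[O:9].c1coc(C[C:3]#[CH:8])n1>>c1coc(C[c:3]2[o:9][n:2][n:4][cH:8]2)n1`, two bonds have to be made, O9-C3 and N4-C8, and none has to be broken. As drawn, from left to right, this step is a 1,3-dipolar cycloaddition of nitrous oxide to an alkyne. On the left stand two molecules. Nitrous oxide, `[N-:4]=[N+:2]=[O:9]`, is an open chain of three atoms, with N2 in the centre, N4 at one end and O9 at the other; N4 carries the negative formal charge, N2 the positive one, and O9 none. The other molecule, `c1coc(C[C:3]#[CH:8])n1`, is an alkyne with its triple bond between C3 and C8. C8 is the terminal carbon and carries one hydrogen; C3 carries a methylene group, whose other bond runs to an oxazole ring, at the ring carbon that stands between the ring oxygen and the ring nitrogen. On the right stands one molecule, `c1coc(C[c:3]2[o:9][n:2][n:4][cH:8]2)n1`. Its new ring has five atoms, in the sequence C3, O9, N2, N4, C8, and is an oxadiazole drawn aromatic, with no formal charge on any atom. O9-N2 and N2-N4, double bonds on the left, and C3-C8, the triple bond, are ring bonds of that aromatic ring on the right. Both levels are run on one set of geometries, from B3LYP-D3(BJ)/def2-SVP; by reaction energy is meant the difference between the separate, relaxed molecules of the two sides; all energies are electronic energies in the gas phase. This step's reaction energy is -47.4 kcal/mol at B3LYP-D3(BJ)/def2-SVP and -41.3 kcal/mol at B3LYP-D3(BJ)/def2-TZVP; the shift is +6.1 kcal/mol. Over 119 counted steps of this class, the same change of level shifts the reaction energy by +5.8 kcal/mol in the median, by +5.3 kcal/mol to +6.3 kcal/mol in eight of ten; this step, one of those counted, lies inside that span. On a further step of the class, the estimate of the reaction energy at B3LYP-D3(BJ)/def2-TZVP is the value at B3LYP-D3(BJ)/def2-SVP plus 5.8 kcal/mol, with a margin of 0.5 kcal/mol, that span's farthest reach from its median; such a margin covers the move from one level to the other and says nothing of the error left at the second. For this step the rule yields -47.4 kcal/mol plus 5.8 kcal/mol, that is -41.6 kcal/mol; the calculation at B3LYP-D3(BJ)/def2-TZVP has -41.3 kcal/mol, a gap of 0.3 kcal/mol, inside the margin; without the median shift the two values lie 6.1 kcal/mol apart.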